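What could the forecaster see, and what not? It had the two structures, the bond that breaks, the level and the medium; it had no number of the calculation. The step as drawn is `c1cc([C:9]2=[CH:1][CH2:8][S:6][CH:2]=[CH:7]2)co1>>c1cc(/[C:9](=[CH:7]/[CH:2]=[S:6])[CH:1]=[CH2:8])co1`. The step drawn here, read from left to right, is a six-electron ring opening of a 2H-thiopyran, in which the bond from sulfur to the saturated ring carbon breaks, to an open-chain thiocarbonyl compound with a cis middle double bond.

What can be read off the drawing? The ring holds six atoms: C9, C1, C8, S6, C2 and C7. C9 carries a furan ring, and C8 is the saturated ring carbon joined to S6. S6-C8 breaks. C1-C9 and C7-C2 drop to single bonds, while S6-C2, C8-C1 and C9-C7 rise to double bonds. The open chain has a methylene end at C8 and a carbon-sulfur double bond at its other end. Three things remain to be known: what the opening costs, how high the saddle point stands, and where on the path it lies.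

The forecaster reasoned that the opening trades a strong sulfur-carbon single bond for a carbon-sulfur double bond. It judged that double bond to be a poor pi bond, with weak overlap between the sulfur and carbon p orbitals. It expected the open chain to lie above the closed ring, and it expected no relief from the ring itself. The forecaster concluded that the step should be uphill. It inferred a figure for the barrier from that balance. The forecaster reasoned that the transition state of an uphill step should resemble the open product. It concluded that the saddle point should be late, with the pi system already largely redistributed. S6-C8 should stand stretched beyond a normal sulfur-carbon single bond. It guessed a distance for that bond as well.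

What must be fixed before any energy is quoted? The level is ωB97M-V/def2-TZVP//B3LYP-D3(BJ)/def2-SVP in the gas phase, the energies are given in electronic energy and a barrier is counted from the minimum at the reactant end of the path, unless something else is named. What, then, does the opening cost? The step comes with a 26.6 kcal/mol reaction energy in electronic energy between the minima at the two ends of the path at ωB97M-V/def2-TZVP//B3LYP-D3(BJ)/def2-SVP in the gas phase.

Does the surrounding medium shift the height of the saddle point? The barrier, counted from the reactant at its lowest located minimum, moves by 0.1 kcal/mol on the way from the gas phase into the SMD (solvation model based on density) continuum model of acetonitrile, at B3LYP-D3(BJ)/def2-SVP, in electronic energy: the two values count as about the same. For the other medium, the barrier, counted from the reactant at its lowest located minimum, moves by 0.0 kcal/mol on the way from the gas phase into the SMD (solvation model based on density) continuum model of toluene, at B3LYP-D3(BJ)/def2-SVP, in electronic energy: the two values count as about the same.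

How much does the height depend on the method? Level after level on the same structures (the saddle point and the minima on both sides, from B3LYP-D3(BJ)/def2-SVP), the barrier in electronic energy above the minimum at the reactant end of the path in the gas phase reads 22.5 kcal/mol at B3LYP-D3(BJ)/def2-SVP, 28.2 kcal/mol at ωB97X-D/6-311+G(d,p), 28.7 kcal/mol at ωB97X-D/def2-SVP, 29.7 kcal/mol at ωB97X-D/def2-TZVP and 30.6 kcal/mol at ωB97M-V/def2-TZVP. The blind forecast of 34.0 kcal/mol for the barrier in electronic energy above the minimum at the reactant end of the path at ωB97M-V/def2-TZVP//B3LYP-D3(BJ)/def2-SVP in the gas phase was 3.4 kcal/mol too high.

Does anything interrupt the way from ring to open chain? The path runs in one stage.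

How long is the breaking bond at the top of that path? The ring starts with an S6-C8 distance of 1.84 Å at the reactant end of the path, and the optimised saddle point has an S6-C8 distance of 2.63 Å at the transition state. On this distance, the forecast of 2.35 Å for S6-C8 was 0.28 Å too short.

A distance says nothing yet about the electrons, and two further quantities need defining. Charges are IAO charges and bond orders are Wiberg bond orders in the IAO basis, at B3LYP-D3(BJ)/def2-SVP.

What happens to the charge on the two atoms of the breaking bond? The ring has S6 with a charge of 0.18 e at the reactant end of the path and C8 with a charge of -0.31 e. The saddle point has S6 with a charge of -0.04 e at the transition state and C8 with a charge of -0.21 e.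

And what of the bond orders at the saddle point? The bond that breaks shows S6-C8 with a bond order of 0.28. The bonds drawn double in the open chain show S6-C2 with a bond order of 1.58, C8-C1 with a bond order of 1.61 and C9-C7 with a bond order of 1.40. The bonds drawn double in the ring show C1-C9 with a bond order of 1.25 and C7-C2 with a bond order of 1.36.

How far has the breaking bond come? S6-C8 stands at 77% of its change in bond order. As for where the saddle point lies on the path, the blind forecast that the transition state would be late holds: the saddle point is late.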